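Student: When these two molecules join to make the ring, where along the way does the top of the climb lie, and how do the two new bonds stand there?

Tutor: Let us begin at the reactant end, with both molecules still whole as drawn. One partner is `CC/[CH:8]=[N+:5](/C)[O-:9]`. In it C8 carries an ethyl group and a hydrogen and is drawn with a double bond to N5; N5 bears a methyl group and a formal positive charge, and O9, attached to N5, bears the formal negative charge. The other partner is `N#CC[CH:1]=[CH2:2]`. Its C1 and C2 are joined by a double bond; C2 is the methylene end, and C1 carries the methylene group that leads to the cyano group.

Now look at the product, `CC[C@@H:8]1[N:5](C)[O:9][CH2:2][C@@H:1]1CC#N`. It holds a ring of five atoms, and reading round it tells you what has to happen. C8-C1 forms, and O9-C2 forms. C8-N5 drops to a single bond, and C1-C2 drops to a single bond. The formal charges on nitrogen and oxygen are gone in the drawn product. The cyano group, the ethyl group and the methyl group on nitrogen are carried along unchanged. The transition state that the calculation follows is the exo one.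

That leaves several open questions. Where on the path does the transition state lie? How long are the two new bonds there, and how do they compare in their progress? How high is the climb?

Two conventions come in ahead of any number. For the energies, the level is B3LYP-D3(BJ)/def2-SVP in the gas phase and the energies are given in electronic energy, unless something else is named; a barrier is counted from the complex of the two partners. For the bonding, charges are IAO charges and bond orders are Wiberg bond orders in the IAO basis.

Walk along the path and keep your eye on the two gaps that must close, the one between C8 and C1 and the one between O9 and C2. Partway through, at 50% of the stretch of the path in which the bonds change the electronic energy at B3LYP-D3(BJ)/def2-SVP in the gas phase is 20.3 kcal/mol above the complex of the two partners, with C8-C1 at 2.24 Å (bond order 0.35), O9-C2 at 2.12 Å (0.34).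

Where is the saddle point relative to that place? In the calculation, the transition state lies at 54% of the stretch of the path in which the bonds change. As for its character, judged by how far the bond changes have come, the transition state is central.

Which of the two new bonds has come further there? By the computed bond orders, C8-C1 and O9-C2 are about equally far along at the transition state. Does the change happen in separate phases? Over the whole stretch, along the path the bonds change in one stage.

Next, look on the product side of the saddle point, again at the same two contacts and at the energy. There, at 75% of the stretch of the path in which the bonds change the electronic energy at B3LYP-D3(BJ)/def2-SVP in the gas phase is 12.8 kcal/mol above the complex of the two partners, with C8-C1 at 1.92 Å (bond order 0.72), O9-C2 at 1.84 Å (0.67).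

Finally, the height of the climb. The optimised saddle point corresponds to a 20.5 kcal/mol barrier in electronic energy above the complex of the two partners at B3LYP-D3(BJ)/def2-SVP in the gas phase. On the same geometries, the second method yields a 23.0 kcal/mol barrier in electronic energy above the complex of the two partners at ωB97M-V/def2-TZVP//B3LYP-D3(BJ)/def2-SVP in the gas phase.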